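`C[S@@:5](=O)[O:9][CH2:1][C:3](C=O)=[CH2:2]`

The bonds to watch lie in the ring of five reacting atoms at the saddle point: S5, O9, C1, C3 and C2. Those atoms mean little until the structures are in view, and the step as drawn is `C[S@@:5](=O)[O:9][CH2:1][C:3](C=O)=[CH2:2]>>C[S@:5](=O)([CH2:2][C:3](C=O)=[CH2:1])=[O:9]`.

As drawn, from left to right, this step is a [2,3] rearrangement of an allyl sulfinate to an allyl sulfone.

What does the drawing establish? On the left, S5 carries a methyl group, a doubly bonded oxygen and O9. O9 is joined to C1, C1 to C3, and C3 to C2 by a double bond, while C3 also bears the aldehyde group. On the right, S5 is bonded to C2. C2-S5 is the new bond and C1-O9 breaks in the same step. C3-C1 rises to a double bond, C2-C3 drops to a single bond, and O9-S5 rises to a double bond.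

A drawing carries no energies, so where do the structures come from? The saddle point and the minima on both sides were optimised at B3LYP-D3(BJ)/def2-SVP, and each further level here is a single point on those geometries. The level is B3LYP-D3(BJ)/def2-SVP in the gas phase, the energies are given in electronic energy and a barrier is counted from the reactant at its lowest located minimum, unless something else is named. How far does the barrier differ from level to level, and what sign does the reaction energy carry at each?

The differences come first, and the opening question is what the first single point does. Set against B3LYP-D3(BJ)/def2-SVP, B3LYP/6-31G(d)//B3LYP-D3(BJ)/def2-SVP lowers the barrier, counted from the reactant at its lowest located minimum, by 1.6 kcal/mol; both barriers are in electronic energy in the gas phase. Which way does the number go with another functional and another basis set? Set against B3LYP-D3(BJ)/def2-SVP, M06-2X/6-311+G(d,p)//B3LYP-D3(BJ)/def2-SVP raises the barrier, counted from the reactant at its lowest located minimum, by 3.9 kcal/mol; both barriers are in electronic energy in the gas phase. A third functional with a third basis set needs the same check. Set against B3LYP-D3(BJ)/def2-SVP, PBE0-D3(BJ)/def2-TZVP//B3LYP-D3(BJ)/def2-SVP lowers the barrier, counted from the reactant at its lowest located minimum, by 6.8 kcal/mol; both barriers are in electronic energy in the gas phase. The remaining two levels share a functional and differ in basis set, and each needs its own answer. Set against B3LYP-D3(BJ)/def2-SVP, ωB97X-D/6-311+G(d,p)//B3LYP-D3(BJ)/def2-SVP raises the barrier, counted from the reactant at its lowest located minimum, by 2.0 kcal/mol; both barriers are in electronic energy in the gas phase. And the other basis set? Set against B3LYP-D3(BJ)/def2-SVP, ωB97X-D/def2-SVP//B3LYP-D3(BJ)/def2-SVP raises the barrier, counted from the reactant at its lowest located minimum, by 4.6 kcal/mol; both barriers are in electronic energy in the gas phase.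

With the differences known, what are the barriers themselves? On the geometries optimised at B3LYP-D3(BJ)/def2-SVP, the saddle point's and those of the minima on both sides, the barrier in electronic energy above the reactant at its lowest located minimum in the gas phase comes to 33.4 kcal/mol at B3LYP-D3(BJ)/def2-SVP, 31.8 kcal/mol at B3LYP/6-31G(d), 37.3 kcal/mol at M06-2X/6-311+G(d,p), 26.6 kcal/mol at PBE0-D3(BJ)/def2-TZVP, 35.4 kcal/mol at ωB97X-D/6-311+G(d,p) and 38.0 kcal/mol at ωB97X-D/def2-SVP.

Now the other end of the path, taken in the same order of levels. Which sign belongs to each entry? The step starts from a reaction energy of 1.1 kcal/mol in electronic energy between the reactant and the product, each at its lowest located minimum at B3LYP-D3(BJ)/def2-SVP in the gas phase. The first single point brings a reaction energy of -1.6 kcal/mol in electronic energy between the reactant and the product, each at its lowest located minimum at B3LYP/6-31G(d)//B3LYP-D3(BJ)/def2-SVP in the gas phase. Then comes a reaction energy of -1.3 kcal/mol in electronic energy between the reactant and the product, each at its lowest located minimum at M06-2X/6-311+G(d,p)//B3LYP-D3(BJ)/def2-SVP in the gas phase. Next stands a reaction energy of -16.8 kcal/mol in electronic energy between the reactant and the product, each at its lowest located minimum at PBE0-D3(BJ)/def2-TZVP//B3LYP-D3(BJ)/def2-SVP in the gas phase. The calculation also has a reaction energy of -4.5 kcal/mol in electronic energy between the reactant and the product, each at its lowest located minimum at ωB97X-D/6-311+G(d,p)//B3LYP-D3(BJ)/def2-SVP in the gas phase. The remaining basis set brings a reaction energy of -1.0 kcal/mol in electronic energy between the reactant and the product, each at its lowest located minimum at ωB97X-D/def2-SVP//B3LYP-D3(BJ)/def2-SVP in the gas phase. Outside that comparison, ωB97M-V/def2-TZVP, which benchmarks usually find more accurate, gives this step a barrier of 32.3 kcal/mol and a reaction energy of -13.6 kcal/mol on the same geometries.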